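`COC(=O)c1cccc([C:2]2=[CH:8][C:3](=[O:4])[C:6](=[O:10])[O:5]2)c1`

On C2 of the five-membered ring of the reactant sits a benzene ring, and that benzene ring carries a methyl ester group meta to C2, in the reaction `COC(=O)c1cccc([C:2]2=[CH:8][C:3](=[O:4])[C:6](=[O:10])[O:5]2)c1>>COC(=O)c1cccc([C:2]([CH:8]=[C:3]=[O:4])=[O:5])c1.[C-:6]#[O+:10]`.

As drawn, from left to right, this step is a loss of carbon monoxide from a furan-2,3-dione to an alpha-oxoketene.

The ring of the reactant holds five atoms, which run C2, C8, C3, C6 and O5 around it. O5 is the ring oxygen and joins C2 to C6. C2 bears no hydrogen; its three neighbours are the benzene ring, O5 and C8, and it is doubly bonded to C8. C8 carries the one hydrogen on the five-membered ring and links C2 to C3. C3 and C6 are two adjacent carbonyl carbons: C3 bears O4, C6 bears O10, and the C6-C3 bond joins them. C6 therefore has only heteroatom and ring neighbours: O10, O5 and C3.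

Two bonds break, O5-C6 and C6-C3, and both are bonds to C6. That carbon departs with O10 as carbon monoxide, `[C-:6]#[O+:10]`, and the C6-O10 bond rises to a triple bond. The five-membered ring is gone from the organic product, `COC(=O)c1cccc([C:2](=[O:5])[CH:8]=[C:3]=[O:4])c1`, which is an open chain. In it the O5-C2 bond rises to a double bond, the C8-C2 bond drops to a single bond, and the C3-C8 bond rises to a double bond. C2 is now a ketone carbon between the benzene ring and C8, and C3, doubly bonded to both C8 and O4, is the central carbon of a ketene. No bond of the benzene ring or of the ester group is among those that change.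

Electronic energies in the gas phase, barriers from the reactant at its lowest located minimum; both levels on geometries from B3LYP-D3(BJ)/def2-SVP.

At B3LYP-D3(BJ)/def2-SVP this step's barrier is 28.0 kcal/mol, at B3LYP-D3(BJ)/def2-TZVP 25.0 kcal/mol: a move by -3.0 kcal/mol.

Its class, 219 steps computed alike, has a median of -3.4 kcal/mol for that change, with eight of ten from -4.3 kcal/mol to -2.9 kcal/mol: this step lies inside that span.

Add the class's median to a barrier at B3LYP-D3(BJ)/def2-SVP: in eight of ten or more of these steps the sum lay within 0.9 kcal/mol of the barrier at B3LYP-D3(BJ)/def2-TZVP; on a next step of the class allow for as much.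

This step's own sum, 24.6 kcal/mol, misses its barrier at B3LYP-D3(BJ)/def2-TZVP by 0.4 kcal/mol: within the allowance.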